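Which bonds have to be made and broken in `[H]/N=[C:2](\[NH-:7])[N@H+:6](C)[C:1](=C)C>>[H]/N=[C:2](\[NH:7][C:1](=C)C)[NH:6]C`? N7-C1 has to form and N6-C1 has to break: C1 leaves one nitrogen of the molecule for another nitrogen of the same molecule.

The steps of its class are taken from two public data sets and computed anew: those in which the same pattern of bonds between the same elements forms, breaks and changes in order.

What is the reactant? `[H]/N=[C:2](\[NH-:7])[N@H+:6](C)[C:1](=C)C` is a single molecule with two formal charges of opposite sign and no net charge. Its centre is C2, which bears three nitrogens: an imine nitrogen, doubly bonded to C2 and carrying a hydrogen, then N7 and N6. N7 has the negative formal charge; its two bonds go to C2 and to a hydrogen. N6 has the positive formal charge; its four bonds go to C2, to a hydrogen, to a methyl group and to C1.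

What does C1 carry? It is an alkene carbon with a methyl group and a double bond to a methylene end, and its third neighbour is N6. Together these make an isopropenyl group, and this whole group changes nitrogen.

How are the reacting atoms linked at the saddle point? N6 and N7 both stand on C2, and C1 is bonded to N6 on one side of the arrow and to N7 on the other. At the saddle point, C1, N6, C2 and N7 form a ring of four atoms.

What is new in the product? `[H]/N=[C:2](/[NH:6]C)[NH:7][C:1](=C)C` is a neutral guanidine with no formal charge. N7 now bears the isopropenyl group through the new N7-C1 bond, along with its hydrogen, and N6 keeps its hydrogen and its methyl group.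

Counted from the minimum at the reactant end of the path: electronic energies, gas phase, geometries from B3LYP-D3(BJ)/def2-SVP throughout. From B3LYP/def2-SVP to B3LYP-D3(BJ)/def2-SVP this step's barrier goes from 31.5 kcal/mol to 32.2 kcal/mol: by +0.7 kcal/mol. Over 59 steps of the class, computed alike, that change has a median of +0.3 kcal/mol; its middle eight tenths run from -0.6 kcal/mol to +0.7 kcal/mol: this step lies at the upper edge of that span. A small median move, +0.3 kcal/mol: what counts on a next step of this class computed alike is the allowance, 0.9 kcal/mol around the barrier at B3LYP/def2-SVP with the median added: it held in eight of ten or more of these steps. On this step itself 31.5 kcal/mol with the median added gives 31.8 kcal/mol, 0.4 kcal/mol from the 32.2 kcal/mol at B3LYP-D3(BJ)/def2-SVP: within that allowance; taken as it is, the barrier at B3LYP/def2-SVP misses that at B3LYP-D3(BJ)/def2-SVP by 0.7 kcal/mol; this step is one of the 59 steps counted.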